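`CC(C)(C1CC1)[C:5]#[CH:7].C[B:4](C)[Cl:3]`

Start with what is drawn, and with nothing else. The alkyne carbon C5 carries a quaternary carbon, which bears two methyl groups and a cyclopropyl ring. C7, at the other end of the triple bond, carries one hydrogen. On the boron B4 sit two methyl groups and the chlorine Cl3. The step as drawn is `CC(C)(C1CC1)[C:5]#[CH:7].C[B:4](C)[Cl:3]>>CC(C)(C1CC1)/[C:5](=[CH:7]/[Cl:3])[B:4](C)C`.

As drawn, from left to right, this step is a haloboration of an alkyne, boron and the halogen adding to one side over four centres. Reading the two sides, C5-B4 forms, C7-Cl3 forms and B4-Cl3 breaks. C5-C7 is a triple bond on the left and a double bond on the right.

What has to be known before a barrier for this step can be trusted as a number? To begin with, the level behind it. The saddle point and the minima on both sides were optimised at B3LYP-D3(BJ)/def2-SVP, and every other level here is a single point on those structures. That leaves three questions. How high is the barrier at the level of the optimisation? What happens to that number at each of the other two levels? And what is the energy of the reaction at each of the three?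

One convention comes ahead of any energy: what follows is electronic energy at B3LYP-D3(BJ)/def2-SVP in the gas phase, with each barrier counted from the separated molecules, wherever nothing else is named.

A sceptic asks for the differences ahead of the values. The first level to test is M06-2X/6-31G(d). Here, with B3LYP-D3(BJ)/def2-SVP as the reference, M06-2X/6-31G(d)//B3LYP-D3(BJ)/def2-SVP gives a barrier, counted from the separated molecules, that is 1.3 kcal/mol higher, in electronic energy in the gas phase. Next stands M06-2X/6-311+G(d,p). For this one, with B3LYP-D3(BJ)/def2-SVP as the reference, M06-2X/6-311+G(d,p)//B3LYP-D3(BJ)/def2-SVP gives a barrier, counted from the separated molecules, that is 3.6 kcal/mol higher, in electronic energy in the gas phase.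

A shift leaves open where the barrier itself stands, and that needs its own answer. The calculation gives a barrier that comes to 18.3 kcal/mol in electronic energy above the separated molecules at B3LYP-D3(BJ)/def2-SVP in the gas phase as the reference. The first single point returns a barrier that comes to 19.6 kcal/mol in electronic energy above the separated molecules at M06-2X/6-31G(d)//B3LYP-D3(BJ)/def2-SVP in the gas phase. The second single point returns a barrier that comes to 21.9 kcal/mol in electronic energy above the separated molecules at M06-2X/6-311+G(d,p)//B3LYP-D3(BJ)/def2-SVP in the gas phase.

The last thing to ask about is the energy between the two sides of the drawn equation. The reference for this step is a reaction energy of -9.9 kcal/mol in electronic energy between the separate, relaxed molecules of the two sides at B3LYP-D3(BJ)/def2-SVP in the gas phase. The first single point brings a reaction energy of -9.3 kcal/mol in electronic energy between the separate, relaxed molecules of the two sides at M06-2X/6-31G(d)//B3LYP-D3(BJ)/def2-SVP in the gas phase. The second single point brings a reaction energy of -5.6 kcal/mol in electronic energy between the separate, relaxed molecules of the two sides at M06-2X/6-311+G(d,p)//B3LYP-D3(BJ)/def2-SVP in the gas phase.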